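Read as drawn, the nitrone `COc1ccc(/[CH:3]=[N+:5](/C)[O-:2])cc1` has distinct groups around its reacting atoms. C3 carries a hydrogen and a para-methoxyphenyl ring and stands in a double bond to N5. N5 carries a methyl group and the formal positive charge. O2 sits on N5 with the formal negative charge. The partner `C[C:1]#[C:7]Br` is an alkyne with two different ends: C1 carries a methyl group, C7 carries a bromine atom, and a triple bond joins them. Two products can be drawn from this pair, and the question of this case is what barrier each pairing of ends has.

On the bromo-bearing carbon at oxygen path, `COc1ccc(/[CH:3]=[N+:5](/C)[O-:2])cc1.C[C:1]#[C:7]Br>>COc1ccc([C@@H:3]2[N:5](C)[O:2][C:7](Br)=[C:1]2C)cc1`, C3-C1 and O2-C7 form and the product is `COc1ccc([C@H:3]2[C:1](C)=[C:7](Br)[O:2][N:5]2C)cc1`, in which C7 holds both the bromine and the ring oxygen. On the bromo-bearing carbon at carbon path, `COc1ccc(/[CH:3]=[N+:5](/C)[O-:2])cc1.C[C:1]#[C:7]Br>>COc1ccc([C@@H:3]2[N:5](C)[O:2][C:1](C)=[C:7]2Br)cc1`, C3-C7 and O2-C1 form and the product is `COc1ccc([C@H:3]2[C:7](Br)=[C:1](C)[O:2][N:5]2C)cc1`, in which C7 holds the bromine beside C3 and C1 holds the methyl group and the ring oxygen. Each product is a five-membered ring with one carbon-carbon double bond. In both, C3-N5 drops to a single bond and the link between C1 and C7 is drawn as a double bond.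

From the structures alone, the forecaster reasoned that the bromine would decide the matter. The forecaster reasoned that bromine on C7 would push electron density onto C1. C1 would then be the nucleophilic end of the triple bond, and C7 would be its electrophilic end. The forecaster thought of C3 as the electrophilic end of the nitrone and of O2 as its nucleophilic end. Matching ends should then pair C3 with C1 and O2 with C7. A carbon bearing both oxygen and bromine was thought to stabilise the forming ring. The forecaster expected that the bromo-bearing carbon at oxygen path would have the lower barrier, and that a definite gap would separate the two barriers.

The level is ωB97M-V/def2-TZVP//B3LYP-D3(BJ)/def2-SVP in the gas phase, the energies are given in electronic energy and a barrier is counted from the separated molecules, unless something else is named. On the direction: the blind forecast that the bromo-bearing carbon at oxygen path would have the lower barrier does not hold: the barrier in electronic energy above the separated molecules at ωB97M-V/def2-TZVP//B3LYP-D3(BJ)/def2-SVP in the gas phase on the bromo-bearing carbon at oxygen path, 16.3 kcal/mol, is higher than that on the bromo-bearing carbon at carbon path, 14.4 kcal/mol. The size of the gap is a separate matter: the blind forecast of 2.0 kcal/mol for the gap by which the bromo-bearing carbon at oxygen path would lie below the other, both barriers taken in electronic energy above the separated molecules at ωB97M-V/def2-TZVP//B3LYP-D3(BJ)/def2-SVP in the gas phase, came out 3.9 kcal/mol too large.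

Between the two transition states, the barrier in electronic energy above the separated molecules at ωB97M-V/def2-TZVP//B3LYP-D3(BJ)/def2-SVP in the gas phase of the bromo-bearing carbon at carbon path lies 1.9 kcal/mol below that of the bromo-bearing carbon at oxygen path, and the bromo-bearing carbon at carbon path is favoured over the bromo-bearing carbon at oxygen path, of the paths computed. The products differ as well: the reaction energy in electronic energy between the separate, relaxed molecules of the two sides at ωB97M-V/def2-TZVP//B3LYP-D3(BJ)/def2-SVP in the gas phase on the bromo-bearing carbon at oxygen path, -49.3 kcal/mol, is higher than that on the bromo-bearing carbon at carbon path, -52.0 kcal/mol.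

The reacting atoms form a ring of five atoms at both saddle points, and the distances within that ring are the next thing to examine. For the progress of the forming bonds, by bond order is meant the Wiberg bond order in the IAO basis, at B3LYP-D3(BJ)/def2-SVP. Following the bromo-bearing carbon at oxygen path to its saddle point, the optimised structure has 2.28 Å for C3-C1 and 2.04 Å for O2-C7 at the transition state of the bromo-bearing carbon at oxygen path. There, O2-C7 and C3-C1 are about equally far along at the transition state of the bromo-bearing carbon at oxygen path. The saddle point of the bromo-bearing carbon at carbon path has 2.23 Å for C3-C7 and 2.11 Å for O2-C1 at the transition state of the bromo-bearing carbon at carbon path. In this structure, C3-C7 and O2-C1 are about equally far along at the transition state of the bromo-bearing carbon at carbon path. On the position along the reaction coordinate, the transition state is early in both paths. Set side by side, the two paths are about the same in the mean share of their change in bond order that the two forming bonds have made and the synchronicity, all at the transition state.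

The level used for the geometries offers a second view of the two barriers: the barrier in electronic energy above the separated molecules at B3LYP-D3(BJ)/def2-SVP in the gas phase on the bromo-bearing carbon at carbon path, 9.9 kcal/mol, is lower than that on the bromo-bearing carbon at oxygen path, 12.1 kcal/mol.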